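Which bonds have to be made and broken in `Clc1ccc([N:9]=[N+:1]=[N-:5])cc1.C/[CH:2]=[CH:6]/C=O>>C[C@H:2]1[N:5]=[N:1][N:9](c2ccc(Cl)cc2)[C@@H:6]1C=O`?

The step drawn here, read from left to right, is a 1,3-dipolar cycloaddition of an azide to an alkene.

Two bonds form: N9-C6 and N5-C2. No link between two atoms is cut outright. N9-N1 drops to a single bond, and C6-C2 drops to a single bond. N5-N1 is drawn as a double bond on both sides of the arrow.

What is the molecule that supplies the three nitrogens? It is an aryl azide, with its nitrogens in the chain N9, N1, N5. N9 is bonded to a benzene ring, and a chlorine atom stands para to N9 on that ring. N5 is the terminal atom of the chain. As drawn, N1 carries a formal positive charge and N5 a formal negative charge.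

What is the partner? It is crotonaldehyde, drawn as the trans alkene. C2 bears a methyl group and one hydrogen. C6 bears the aldehyde group and one hydrogen. The carbon-oxygen double bond of the aldehyde group stands outside the list of bonds that change.

Which end of the azide meets which carbon? N9, the nitrogen that bears the aryl group, bonds to C6, the carbon that bears the aldehyde group. N5 bonds to C2, the carbon that bears the methyl group.

What is new in the product? It is a neutral triazoline, a ring of five atoms closed by the two new bonds. The para-chlorophenyl group stays on N9, and the formal charges on N1 and N5 are gone. C2 and C6 are now stereocentres, each drawn with a defined configuration.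

The geometries come from B3LYP-D3(BJ)/def2-SVP; the barriers, electronic energies in the gas phase, count from the separated molecules.

20.6 kcal/mol at B3LYP/def2-SVP, 12.8 kcal/mol at B3LYP-D3(BJ)/def2-SVP: this step's barrier moves by -7.8 kcal/mol between the two.

Its class, 443 steps computed alike, has a median of -7.8 kcal/mol for that change, with eight of ten from -9.4 kcal/mol to -6.3 kcal/mol: this step lies inside that span.

The barrier at B3LYP/def2-SVP with the class's median added came within 1.6 kcal/mol of the barrier at B3LYP-D3(BJ)/def2-SVP in eight of ten or more of these steps: allow for as much on a next step of the class.

Held against this step: the sum, 12.8 kcal/mol, lies 0.0 kcal/mol from the barrier at B3LYP-D3(BJ)/def2-SVP, 12.8 kcal/mol: inside the allowance.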